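Two bonds are at stake in `C=[CH:6][C:1](=O)/[N:4]=[CH:2]\[NH2:3]>>C=[CH:6][C@@H:2]([N:4]=[C:1]=O)[NH2:3]`: C2-C6 has to be made and C1-C6 has to be broken. Steps of two public data sets, computed anew, with the same pattern of forming, breaking and order-changing bonds between the same elements make up its class.

What are you looking at on the left? An open chain with no ring in it. At one end stands a vinyl group, a terminal methylene doubly bonded to C6, and C6 is joined to the carbonyl carbon C1. C1 carries its oxygen and is joined by a single bond to N4. N4 is doubly bonded to C2, and C2 bears one hydrogen and the amino group N3. Read along the chain and you meet the labelled atoms as C6, C1, N4, C2, N3.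

What has to happen to that chain? The vinyl group leaves C1 and ends up on C2, attached through C6: C1-C6 breaks and C2-C6 forms. Which other bonds change as drawn? C1-N4 rises to a double bond, and C2-N4 drops to a single bond. And the amino group? The drawings show N3 on C2 by a single bond on both sides. The oxygen stays on C1, doubly bonded on both sides. What shape do the reacting atoms take on the way? At the saddle point, four of the five labelled atoms form a ring, and a bond that changes only in its computed order lies outside it.

So what is new in the product? It holds an isocyanate group, with C1 bearing N4 and the oxygen. C2 now bears hydrogen, the amino group, the vinyl group and N4, which makes it a stereocentre, drawn as one configuration.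

Electronic energies in the gas phase, barriers from the minimum at the reactant end of the path; both levels on geometries from B3LYP-D3(BJ)/def2-SVP. 70.6 kcal/mol at B3LYP/def2-SVP, 70.1 kcal/mol at B3LYP-D3(BJ)/def2-SVP: this step's barrier moves by -0.5 kcal/mol between the two. Its class, 135 steps computed alike, has a median of -0.6 kcal/mol for that change, with eight of ten from -1.4 kcal/mol to +0.3 kcal/mol: this step lies inside that span. What to allow for on a next step of this class computed alike: 0.9 kcal/mol around the barrier at B3LYP/def2-SVP with the class's median added, as in eight of ten or more of these steps. For this step the sum is 70.0 kcal/mol and the barrier at B3LYP-D3(BJ)/def2-SVP 70.1 kcal/mol: 0.1 kcal/mol apart, within the allowance; taken as it is, the barrier at B3LYP/def2-SVP misses that at B3LYP-D3(BJ)/def2-SVP by 0.5 kcal/mol; this step is one of the 135 steps counted.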